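The bonds that have to be made and broken carry their atom labels in the reaction as drawn: `N#C[C:4]1=[C:3](Oc2ccccc2)[C@@H:1]2O[C@H:2]1[CH:8]=[CH:5]2>>N#C[c:4]1[c:3](Oc2ccccc2)[cH:1]o[cH:2]1.[CH:5]#[CH:8]`. As drawn, from left to right, this step is a retro-Diels-Alder loss of an alkyne from a 7-oxanorbornadiene to a furan.

The reactant is `N#C[C:4]1=[C:3](Oc2ccccc2)[C@H:1]2[CH:5]=[CH:8][C@@H:2]1O2`. Its carbon skeleton is a six-membered ring of C1, C3, C4, C2, C8 and C5, and an oxygen atom bridges C1 and C2, the two bridgehead carbons, each of which bears one hydrogen. That oxygen also closes two five-membered rings, one through C3 and C4, the other through C5 and C8. C3 and C4 share a double bond; C3 bears a phenoxy group, attached through its oxygen, and C4 bears a cyano group. The other double bond, C8-C5, joins two carbons that each bear one hydrogen and no substituent.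

Two bonds break, C1-C5 and C2-C8, and these are the two links that tie the C5 and C8 unit to the bridgehead carbons. No pair of atoms that is unbonded in the reactant becomes bonded; every other change lies in a bond already present. C1-C3 rises to a double bond, C4-C2 rises to a double bond, and C3-C4 drops to a single bond. C8-C5 rises to a triple bond. The five-membered ring of oxygen, C1, C3, C4 and C2 remains as the ring of the furan `N#C[c:4]1[cH:2]o[cH:1][c:3]1Oc1ccccc1`, where C1 and C2 keep their hydrogens and the ring oxygen, and C3 and C4 keep the phenoxy and cyano groups. C5 and C8 leave as acetylene, `C#C`.

Counted from the reactant at its lowest located minimum: electronic energies, gas phase, geometries from B3LYP-D3(BJ)/def2-SVP throughout. Between B3LYP/def2-SVP and B3LYP-D3(BJ)/def2-SVP this step's barrier moves by -0.7 kcal/mol: from 41.5 kcal/mol to 40.8 kcal/mol. For that change the class's median is 0.0 kcal/mol over 193 steps computed alike; eight of ten lie between -0.5 kcal/mol and +0.7 kcal/mol; this step lies under the lower end of that span. Between B3LYP/def2-SVP and B3LYP-D3(BJ)/def2-SVP the class's median move is small, 0.0 kcal/mol: on a next step of this class computed alike it is the allowance that counts: 0.7 kcal/mol around the barrier at B3LYP/def2-SVP with the median added, as in eight of ten or more of these steps. For this step the sum is 41.5 kcal/mol and the barrier at B3LYP-D3(BJ)/def2-SVP 40.8 kcal/mol: 0.7 kcal/mol apart, within the allowance; the allowance is the longer of the span's two sides, so a step beyond the span's nearer end can still lie within the allowance; taken as it is, the barrier at B3LYP/def2-SVP misses that at B3LYP-D3(BJ)/def2-SVP by 0.7 kcal/mol; this step is itself among the 193 steps counted.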